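One group is changed, and nothing else. The alkyne `C[C:1]#[C:5]CC` carries an ethyl group on C5, and the alkyne `C[C:1]#[C:5]CO` carries a hydroxymethyl group there. Both groups join C5 through a methylene carbon. The ethyl group ends in a methyl, the hydroxymethyl group in a hydroxyl. That exchanged end stands two bonds from C5.

Now I need the whole reaction, and I write out the ethyl case: `C/[N+:9]([CH2-:6])=[CH:8]/[C:7](C)=O.CC[C:5]#[C:1]C>>CC[C:5]1=[C:1](C)[CH2:6][N:9](C)[C@H:8]1[C:7](C)=O`. The other molecule is the same in both cases. I read it atom by atom. C6 is a methylene end with a formal negative charge. N9 has a formal positive charge and carries a methyl group. C8 carries the acetyl group through C7. On the alkyne, C1 carries a methyl group and C5 carries the group I changed.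

Two bonds form: C8-C5 and C6-C1. The product has a five-membered ring. The triple bond C5-C1 is drawn double in the product, and the double bond C8-N9 is drawn single. I place the change directly on an atom that gains a bond.

I have three questions. What does the exchange do to the barrier? What do the two new bonds look like at each transition state? What happens at C5 itself?

I start with the barrier, and I fix my energy convention: unless something else is named, barriers are counted from the separated molecules and given in electronic energy, in the gas phase, at ωB97M-V/def2-TZVP//B3LYP-D3(BJ)/def2-SVP. For the exchange on C5, going from the ethyl member to the hydroxymethyl member lowers the barrier in electronic energy above the separated molecules at ωB97M-V/def2-TZVP//B3LYP-D3(BJ)/def2-SVP in the gas phase by 2.3 kcal/mol, from 9.2 kcal/mol to 6.9 kcal/mol.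

Next I go to the transition states, and I fix my terms for them: charges are IAO charges and bond orders are Wiberg bond orders in the IAO basis, at B3LYP-D3(BJ)/def2-SVP. On position along the path, the transition state is early in both members.

The changed group stands on C5. The bond I ask about now is C8-C5, and I read it beside C6-C1. I take the ethyl member: C6-C1 at the transition state of the ethyl member, 2.24 Å, is shorter than C8-C5, 2.55 Å. Then I take the hydroxymethyl member: C6-C1 at the transition state of the hydroxymethyl member, 2.24 Å, is shorter than C8-C5, 2.54 Å. I set the two side by side: the two members are about the same in the C8-C5 distance, the C6-C1 distance, the charge on C8, the charge on C6 and the charge on C1, all at the transition state.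

Now I look at C5, the atom with the changed group. In the calculation, the charge on C5 at the transition state of the ethyl member, -0.07 e, is more positive than that at the transition state of the hydroxymethyl member, -0.10 e.

Where does each step end? I compare the two products: the reaction energy in electronic energy between the separate, relaxed molecules of the two sides at ωB97M-V/def2-TZVP//B3LYP-D3(BJ)/def2-SVP in the gas phase for the ethyl member, -70.3 kcal/mol, is higher than that for the hydroxymethyl member, -74.0 kcal/mol.

One check remains, the geometry's own level. There, the barrier in electronic energy above the separated molecules at B3LYP-D3(BJ)/def2-SVP in the gas phase for the hydroxymethyl member, 3.5 kcal/mol, is lower than that for the ethyl member, 5.7 kcal/mol.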